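The forecaster had the two drawn structures, the list of bonds that change, and the note that the six reacting atoms form a boat-shaped ring at the transition state. It had no length, no bond order and no energy from any calculation.

What do the structures say by themselves? The reactant `C/[CH:9]=[CH:3]\[CH2:5][O:2]/[CH:4]=[CH:7]/[N+](=O)[O-]` is an ether in which O2 links the methylene carbon C5 to the alkene carbon C4. C4 is doubly bonded to C7, and C7 bears the nitro group. On the other side, C5 is attached to C3, which is doubly bonded to C9, and C9 bears a methyl group. In the product `C[C@@H:9]([CH:3]=[CH2:5])[C@@H:7]([N+](=O)[O-])[CH:4]=[O:2]` the new bond C7-C9 forms and O2-C5 breaks. C4-O2 rises to a double bond and C5-C3 rises to a double bond, while C7-C4 drops to a single bond and C3-C9 drops to a single bond. The result is an aldehyde with a terminal alkene.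

How did the forecaster get to a barrier? The forecaster reasoned that a plain chair path of this kind should set the baseline. It thought the nitro group on C7 would take up developing negative character there and would pull the barrier down. The boat shape was expected to cost extra through eclipsing across the ring, and the forecaster assumed that this penalty would outweigh the help from the nitro group. The methyl group on C9 was expected to change next to nothing.

How did it picture the saddle point? The forecaster argued that the nitro group should assist the making of the carbon-carbon bond, while the boat would keep the termini somewhat apart. It guessed a length for each of the two partial bonds on that reasoning. The forecaster concluded that both partial bonds would change their bond orders to a like degree and that the transition state would be central.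

Now the geometry. In the optimised saddle point the breaking bond shows an O2-C5 distance of 2.06 Å at the transition state, set against an O2-C5 distance of 1.44 Å at the reactant end of the path. On this length, the blind forecast of 1.95 Å for O2-C5 at the transition state is 0.11 Å shorter than the calculated value and counts as a hit.

What of the forming bond? The same structure has a C7-C9 distance of 2.47 Å, and the finished bond comes with a C7-C9 distance of 1.54 Å at the product end of the path. The blind forecast of 2.20 Å for C7-C9 at the transition state is 0.27 Å shorter than the calculated value.

How far has each bond come? A word on definitions is needed here: the bond orders are of Wiberg's kind, in the IAO basis and the charges are IAO charges, at B3LYP-D3(BJ)/def2-SVP. By that count, O2-C5 has covered 65% of the way to its product bond order at the transition state, and C7-C9 has covered 24% of the way to its product bond order. Contrary to the forecast that both would change to a like degree, O2-C5 is well ahead of C7-C9. As for the sequence, along the path O2-C5 changes before C7-C9, and along the path the bonds change in one stage. The calculation also finds that on average the two forming and breaking bonds stand at 44% of their change in bond order at the transition state. Regarding the place of the saddle point on the path: the blind forecast that the transition state would be central holds: this is a central transition state.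

How high is the climb? The convention comes before the number: what follows is free energy (harmonic, 1 M) at ωB97M-V/def2-TZVP on geometries from B3LYP-D3(BJ)/def2-SVP in the gas phase wherever nothing else is named, with each barrier counted from the minimum at the reactant end of the path. The path computed for this step runs through the boat saddle point. The end of the path is marked by a -12.3 kcal/mol reaction energy in free energy (harmonic, 1 M) between the minima at the two ends of the path at ωB97M-V/def2-TZVP//B3LYP-D3(BJ)/def2-SVP in the gas phase. The energy on the way there depends on the functional, with a 29.2 kcal/mol barrier in free energy (harmonic, 1 M) above the minimum at the reactant end of the path at B3LYP-D3(BJ)/def2-SVP in the gas phase and a 37.4 kcal/mol barrier in free energy (harmonic, 1 M) above the minimum at the reactant end of the path at M06-2X/6-31G(d)//B3LYP-D3(BJ)/def2-SVP in the gas phase. The reference treatment yields a 35.2 kcal/mol barrier in free energy (harmonic, 1 M) above the minimum at the reactant end of the path at ωB97M-V/def2-TZVP//B3LYP-D3(BJ)/def2-SVP in the gas phase. Here the blind forecast of 31.0 kcal/mol for the barrier in free energy (harmonic, 1 M) above the minimum at the reactant end of the path at ωB97M-V/def2-TZVP//B3LYP-D3(BJ)/def2-SVP in the gas phase lies 4.2 kcal/mol under the calculated value.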